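`COC/[CH:8]=[CH:5]/[CH:9]=[CH2:7].N#C/[CH:6]=[CH:1]\C#N`

Student: When a paper quotes a barrier for this cycloaddition, how high is that barrier, and how does the figure depend on the level named beside it?

Tutor: Start with the ring in which the bonds change. At the saddle point the reacting atoms C7, C9, C5, C8, C1 and C6 form a ring of six atoms, and the calculation has it in the exo shape. Four of these atoms come from the diene `COC/[CH:8]=[CH:5]/[CH:9]=[CH2:7]`, which carries a methoxymethyl group on C8. The other two, C6 and C1, come from the alkene `N#C/[CH:6]=[CH:1]\C#N`, and each of them bears a cyano group.

Now read the product, `COC[C@H:8]1[CH:5]=[CH:9][CH2:7][C@H:6](C#N)[C@@H:1]1C#N`, against these two molecules. C7-C6 forms and C8-C1 forms, and these are the two new bonds that join the partners. Inside the diene, C7-C9 drops to a single bond and C5-C8 drops to a single bond, while C9-C5 rises to a double bond. In the alkene, C6-C1 drops to a single bond. The product is a cyclohexene with the two cyano groups on neighbouring ring carbons and the methoxymethyl group next to one of them.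

The saddle point and the minima on both sides were optimised at B3LYP-D3(BJ)/def2-SVP; each other level is a single point on those structures. That leaves three questions. How high is the barrier at the geometry's own level? What do the other levels give for it? And what does each of them give for the reaction energy?

A word on the convention before any energy: what follows is electronic energy at B3LYP-D3(BJ)/def2-SVP in the gas phase wherever nothing else is named, with each barrier counted from the separated molecules. For the climb to the saddle point, the barrier in electronic energy above the separated molecules in the gas phase, always with the saddle point and the minima on both sides as optimised at B3LYP-D3(BJ)/def2-SVP, comes to 7.9 kcal/mol at B3LYP-D3(BJ)/def2-SVP, 11.4 kcal/mol at B3LYP-D3(BJ)/def2-TZVP, 11.0 kcal/mol at M06-2X/6-311+G(d,p), 14.2 kcal/mol at ωB97M-V/def2-TZVP and 12.0 kcal/mol at ωB97X-D/def2-SVP.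

Next comes the energy of the whole step, level by level. The geometry's own level yields a reaction energy in electronic energy between the separate, relaxed molecules of the two sides at B3LYP-D3(BJ)/def2-SVP in the gas phase that comes to -46.6 kcal/mol. With the triple-zeta basis set under the same name, the result is a reaction energy in electronic energy between the separate, relaxed molecules of the two sides at B3LYP-D3(BJ)/def2-TZVP//B3LYP-D3(BJ)/def2-SVP in the gas phase that comes to -39.7 kcal/mol. The third level in the row has a reaction energy in electronic energy between the separate, relaxed molecules of the two sides at M06-2X/6-311+G(d,p)//B3LYP-D3(BJ)/def2-SVP in the gas phase that comes to -51.1 kcal/mol. Then we find a reaction energy in electronic energy between the separate, relaxed molecules of the two sides at ωB97M-V/def2-TZVP//B3LYP-D3(BJ)/def2-SVP in the gas phase that comes to -50.8 kcal/mol. The remaining single point leads to a reaction energy in electronic energy between the separate, relaxed molecules of the two sides at ωB97X-D/def2-SVP//B3LYP-D3(BJ)/def2-SVP in the gas phase that comes to -55.7 kcal/mol.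

Only now the shifts of the barrier, in the same order of levels. Set against B3LYP-D3(BJ)/def2-SVP, B3LYP-D3(BJ)/def2-TZVP//B3LYP-D3(BJ)/def2-SVP raises the barrier, counted from the separated molecules, by 3.5 kcal/mol, both in electronic energy in the gas phase. Set against B3LYP-D3(BJ)/def2-SVP, M06-2X/6-311+G(d,p)//B3LYP-D3(BJ)/def2-SVP raises the barrier, counted from the separated molecules, by 3.1 kcal/mol, both in electronic energy in the gas phase. Set against B3LYP-D3(BJ)/def2-SVP, ωB97M-V/def2-TZVP//B3LYP-D3(BJ)/def2-SVP raises the barrier, counted from the separated molecules, by 6.3 kcal/mol, both in electronic energy in the gas phase. Set against B3LYP-D3(BJ)/def2-SVP, ωB97X-D/def2-SVP//B3LYP-D3(BJ)/def2-SVP raises the barrier, counted from the separated molecules, by 4.1 kcal/mol, both in electronic energy in the gas phase.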